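The ring where the bonds change has six atoms, and the reaction as drawn is `F[C:3]([CH:2]=[CH2:5])=[CH2:6].COC(=O)[C:7](F)=[CH2:1]>>COC(=O)[C@:7]1(F)[CH2:5][CH:2]=[C:3](F)[CH2:6][CH2:1]1`. One molecule is an open-chain diene: two double bonds, C3-C6 and C5-C2, linked through the single bond C2-C3. Fluorine sits on C3, an inner carbon, C2 carries one hydrogen, and C5 and C6 are the methylene ends. The other molecule is an alkene with one double bond, C7-C1. C1 is a methylene end, and C7 carries a fluorine and the methoxycarbonyl group, a methyl ester joined through its carbonyl carbon. C5-C7 forms between one diene end and the substituted alkene carbon, and C6-C1 forms between the other diene end and the methylene carbon. C3-C6, C5-C2 and C7-C1 drop to single bonds, and C2-C3 rises to a double bond. What is new in the product is a six-membered carbon ring: C5, C6 and C1 are ring methylene groups, C2 and C3 are the ring's alkene carbons with fluorine on C3, and C7 is a ring carbon bearing fluorine and the methoxycarbonyl group. The transition state taken here is endo, with methoxycarbonyl as the reference group, and s-cis. Of this reaction's class 42 reactions are computed by us and summarised on a card (the numbers of one class's reactions, counted together); each is, as drawn, a Diels-Alder reaction; all of them pair a 2-substituted open-chain diene with a 1,1-disubstituted alkene; the card takes, of each reaction, the path that puts the dienophile's carbonyl, cyano or nitro group endo (under the diene, towards its two inner carbons) and places the carbon that bears it 1,4 to the diene's substituted carbon on the new ring. The setting: electronic energy, ωB97M-V/def2-TZVP//B3LYP-D3(BJ)/def2-SVP, the gas phase; a barrier is measured from the separated molecules. Half of the card's barriers lie under 16.1 kcal/mol, half over it; the middle eight tenths reach from 12.9 kcal/mol to 18.7 kcal/mol. With each member left out in turn, the median of the others misses its barrier by 1.8 kcal/mol on the mean and comes within two kcal/mol for 60% of them. Left out in its turn, this reaction is given 16.1 kcal/mol. For this reaction the calculation gives a barrier of 19.9 kcal/mol. That lies over the upper end of the span of the card's middle eight tenths. Estimate and calculation lie 3.8 kcal/mol apart, the estimate too low; on the mean the card errs by 1.8 kcal/mol, so this miss is the larger. At the saddle point, the card has C5-C7 between 2.52 Å and 2.87 Å in eight of ten reactions and estimates 2.70 Å; calculated: 2.46 Å; the card has C6-C1 between 1.97 Å and 2.08 Å in eight of ten reactions and estimates 2.02 Å; calculated: 2.08 Å. C5-C7 is the longer of the two forming bonds in the card's estimate and in the calculation alike.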